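The isopropyl member: `CC(C)/[CH:9]=[S+:5]/[O-:6].FC(F)(F)[C:2]#[CH:3]>>CC(C)[C@H:9]1[S:5][O:6][C:2](C(F)(F)F)=[CH:3]1`

The 4-(trifluoromethyl)phenyl member: `FC(F)(F)c1ccc(/[CH:9]=[S+:5]/[O-:6])cc1.FC(F)(F)[C:2]#[CH:3]>>FC(F)(F)c1ccc([C@@H:9]2[S:5][O:6][C:2](C(F)(F)F)=[CH:3]2)cc1`

The pair shown is made of two reactions of a single class: from left to right as drawn, a 1,3-dipolar cycloaddition of a sulfine (a thiocarbonyl oxide) to an alkyne each time.

Same in both: the alkyne, C2 triple-bonded to C3, with a trifluoromethyl group on C2 and a hydrogen on C3. Left-hand side of each reaction: that alkyne plus a sulfine, two separate molecules. In the sulfine, C9 is double-bonded to S5 and S5 is singly bonded to O6, with a formal plus charge on S5 and a formal minus charge on O6. Right-hand side: one molecule with no formal charges, holding a ring of five atoms that runs C9, S5, O6, C2, C3 and back to C9.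

New on the right: C9-C3 and O6-C2, so two bonds form, one at each end of the sulfine's chain. As drawn, no bond breaks outright. C9-S5 drops to a single bond, and C3-C2 goes from triple to double.

The one changed group sits on C9: an isopropyl group in the isopropyl member, a 4-(trifluoromethyl)phenyl group in the 4-(trifluoromethyl)phenyl member. C9 is an atom whose bonds change, so the group stands directly on a reacting atom on both sides of the drawing. On the right, that atom is the ring carbon between S5 and C3. In the 4-(trifluoromethyl)phenyl member, the benzene ring's own trifluoromethyl group sits para to the point where C9 is attached.

The same structures, those optimised in the gas phase, are used in both media; two reaction energies within 1.0 kcal/mol of each other are too close to call; otherwise the more negative one is named as the lower; the reaction energies compared are electronic ones, from the single level B3LYP-D3(BJ)/def2-SVP; both reaction energies are defined alike: the difference between the separate, relaxed molecules of the two sides, with the left-hand side subtracted.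

The reaction energies in the gas phase are -70.5 kcal/mol (the isopropyl member) and -65.9 kcal/mol (the 4-(trifluoromethyl)phenyl member), so that the isopropyl member lies 4.6 kcal/mol lower.

In a conductor-like polarizable continuum model of acetonitrile the isopropyl member shows a reaction energy of -65.9 kcal/mol, the 4-(trifluoromethyl)phenyl member one of -62.1 kcal/mol; the isopropyl member's reaction energy is the lower of the two, by 3.8 kcal/mol.

The difference, the 4-(trifluoromethyl)phenyl member's reaction energy less the isopropyl member's, is itself a reaction energy: that of a formal exchange, the 4-(trifluoromethyl)phenyl member's reaction run forwards and the isopropyl member's run backwards.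

As the medium changes, the isopropyl member's reaction energy shifts by +4.6 kcal/mol, the 4-(trifluoromethyl)phenyl member's by +3.8 kcal/mol; with its sign, the difference is +4.6 kcal/mol before and +3.8 kcal/mol after the change, 0.8 kcal/mol apart.

For this class the count runs over 566 pairs, which draw on 461 reactions: a pair's difference changes by a median of 0.5 kcal/mol, against 4.7 kcal/mol for a reaction energy alone, both as sizes; in eight pairs out of ten the change is 1.0 kcal/mol or less; a lower member is named in the gas phase in 435 pairs; in the conductor-like model of acetonitrile that member stays lower in 411, gives way in 1, and the call is too close in 23; this pair was itself counted.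

For one more pair from the class, take the difference in the conductor-like model of acetonitrile to be its value in the gas phase: within 1.0 kcal/mol of that value eight times out of ten; in 411 of the 435 ranked pairs the lower member stays the same; one reaction energy alone shifts by 4.7 kcal/mol in the median, at least double the 0.5 kcal/mol of a difference; the 1.0 kcal/mol reflects how the differences scatter, not how accurate the continuum model is.

For this pair the rule is off by 0.8 kcal/mol, a miss within the 1.0 kcal/mol that covers eight pairs in ten; the ranking is the same both times: the isopropyl member lies lower in the gas phase and in the conductor-like model of acetonitrile.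

How often such an estimate holds was counted on some computed cases of the class; for further cases it may hold less often.

The def2-SVP basis is too small for the bonds of oxidised sulfur. On the same geometries the more reliable ωB97M-V/def2-TZVP gives gas-phase reaction energies of -57.6 kcal/mol for the isopropyl member and -56.5 kcal/mol for the 4-(trifluoromethyl)phenyl member. In acetonitrile, by the same solvent shifts as above, they become -53.0 kcal/mol for the isopropyl member and -52.7 kcal/mol for the 4-(trifluoromethyl)phenyl member, so there the two reaction energies are too close to rank.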